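`CO[C-:5]([CH:1]=[CH2:2])[N+:7]#[C:6]C>>CO[C:5]1=[CH:1][CH2:2][C:6](C)=[N:7]1`

`C[C:6]#[N+:7][C-:5](CC#N)[CH:1]=[CH2:2]>>C[C:6]1=[N:7][C:5](CC#N)=[CH:1][CH2:2]1`

The two reactions shown share their class: either one, taken from left to right as drawn, is a 1,5-electrocyclisation of a C-vinyl nitrile ylide.

The one change between the two reactions is the group on C5: a methoxy group in the methoxy member, a cyanomethyl group in the cyanomethyl member. On the left of each arrow stands an open chain. C5 carries the negative charge and is bonded to N7, which carries the positive charge and a triple bond to C6; C6 bears a methyl group, and C5 also bears the vinyl carbons C1 and C2. On the right stands a five-membered ring of C5, C1, C2, C6 and N7, with no formal charges. C6-C2 forms and closes the ring. C5-C1 rises to a double bond, C1-C2 drops to a single bond, and C6 and N7 are joined by a double bond on the right. No bond is lost outright. The changed group sits on C5 on both sides, and C5 is itself one of the atoms whose bonds change. In the methoxy member, oxygen is bonded straight to C5; in the cyanomethyl member, a methylene carbon is bonded to C5 and the cyano group hangs on that methylene.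

Lower means more negative or less positive, and a lower member is named only where the two differ by more than 1.0 kcal/mol; a reaction energy is, for both members, the difference between the reactant and the product, each at its lowest located minimum, left-hand side subtracted from right-hand side; reactants and products keep the structures optimised at B3LYP-D3(BJ)/def2-SVP, where their harmonic frequencies are computed as well; what is compared throughout is the reaction energy at B3LYP-D3(BJ)/def2-SVP in the gas phase; in the free energies the temperature is 298.15 K and each molecule is an ideal gas at 1 atm.

In electronic energy the reaction energy of the methoxy member is -45.8 kcal/mol and that of the cyanomethyl member -43.8 kcal/mol, so that the methoxy member lies 2.0 kcal/mol lower.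

The reaction energies in free energy are -41.8 kcal/mol (the methoxy member) and -40.5 kcal/mol (the cyanomethyl member), so that the methoxy member lies 1.3 kcal/mol lower.

The difference, the cyanomethyl member's reaction energy less the methoxy member's, is itself a reaction energy: that of a formal exchange, the cyanomethyl member's reaction run forwards and the methoxy member's run backwards.

As the kind of energy changes, the methoxy member's reaction energy shifts by +4.0 kcal/mol, the cyanomethyl member's by +3.3 kcal/mol; the difference reads +2.0 kcal/mol in electronic energy and +1.3 kcal/mol in free energy and so changes by 0.7 kcal/mol.

From 108 reactions of this class 121 pairs were formed and counted: the median shift of a reaction energy is 3.9 kcal/mol in size, the median change of a difference 0.7 kcal/mol; eight in ten differences change by 1.1 kcal/mol or less; ranking is possible in electronic energy for 82 pairs: in free energy the ranking comes out the same in 79, opposite in none, too close to call in 3; this pair was itself counted for the class.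

For a pair of the class that was not counted, carry the difference in electronic energy over unchanged; eight times out of ten the difference in free energy lies within 1.1 kcal/mol of that; of the 82 ranked pairs the ranking survives in 79; single reaction energies are shifted at least twice as much, 3.9 kcal/mol against 0.7 kcal/mol in the median; the 1.1 kcal/mol reflects how the differences scatter, not how accurate the harmonic treatment is.

In this pair the difference changes by 0.7 kcal/mol, within the rule's 1.1 kcal/mol; the ranking is the same both times: the methoxy member lies lower in electronic energy and in free energy.

How often such an estimate holds was counted on some computed cases of the class; for further cases it may hold less often.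

On the same geometries the more reliable ωB97M-V/def2-TZVP gives electronic reaction energies of -54.4 kcal/mol for the methoxy member and -53.9 kcal/mol for the cyanomethyl member. By those values the two reaction energies are too close to rank. In free energy, by the same corrections as above, they become -50.4 kcal/mol for the methoxy member and -50.6 kcal/mol for the cyanomethyl member, so there the two reaction energies are too close to rank.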